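The reaction as drawn, `COC(=O)[C:8](C#N)=[N+:4]=[N-:7].COC[C:2]#[CH:9]>>COC[C:2]1=[CH:9][N:7]=[N:4][C@:8]1(C#N)C(=O)OC`, has a methyl ester group and a cyano group on C8 and a methoxymethyl group on C2. As drawn, from left to right, this step is a 1,3-dipolar cycloaddition of a diazo compound to an alkyne.

The diazo compound `COC(=O)[C:8](C#N)=[N+:4]=[N-:7]` holds a chain of three atoms, C8, N4 and N7, joined by double bonds as drawn. C8 carries no hydrogen: its three neighbours are the carbonyl carbon of the ester, the carbon of the cyano group and N4. N4 stands in the middle of the chain and carries the formal positive charge, while N7, at the end of the chain, carries the formal negative charge and bears no substituent. The alkyne `COC[C:2]#[CH:9]` is terminal. C9 bears one hydrogen, and C2, its partner in the triple bond, bears the methylene carbon of the methoxymethyl group, which separates C2 from the ether oxygen.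

Both ends of the chain bond to the alkyne. C8-C2 forms, joining the diazo carbon to the substituted alkyne carbon, and N7-C9 forms, joining the end nitrogen to the hydrogen-bearing alkyne carbon. C8-N4 drops to a single bond, and C2-C9 drops to a double bond. The product `COC[C:2]1=[CH:9][N:7]=[N:4][C@:8]1(C#N)C(=O)OC` is a five-membered ring carrying no formal charges. In it, C8 bears the cyano group and the ester group and is a stereocentre as drawn, C2 bears the methoxymethyl group, and C9 bears its hydrogen.

Geometries from B3LYP-D3(BJ)/def2-SVP; on them electronic energies in the gas phase, barriers from the separated molecules. The barrier of this step: 22.7 kcal/mol at B3LYP/def2-SVP; 14.5 kcal/mol at B3LYP-D3(BJ)/def2-SVP; the move, -8.2 kcal/mol. Eight of ten of the 226 steps of its class computed alike show a move between -9.7 kcal/mol and -6.2 kcal/mol, with a median of -7.9 kcal/mol: this step lies inside that span. The barrier at B3LYP/def2-SVP with the class's median added came within 1.8 kcal/mol of the barrier at B3LYP-D3(BJ)/def2-SVP in eight of ten or more of these steps: allow for as much on a next step of the class. For this step too the sum came within the allowance: 14.8 kcal/mol, 0.3 kcal/mol from its barrier at B3LYP-D3(BJ)/def2-SVP.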